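Let us start with what the drawing shows. The diene `[cH:1]1[cH:8][cH:7]o[cH:5]1` is a five-membered ring whose oxygen is bonded to C7 and to C5, with C8 and C1 between them. The other partner, `CN(C)/[CH:3]=[CH:6]/C#N`, carries a dimethylamino group on C3 and a cyano group on C6. In the product `CN(C)[C@@H:3]1[C@@H:6](C#N)[C@H:5]2[CH:1]=[CH:8][C@@H:7]1O2` C7-C3 forms and C5-C6 forms. C8-C1 rises to a double bond. C3-C6 drops to a single bond. At the saddle point the reacting atoms make a ring of six, and the approach is endo.

What would one expect without a computer? The forecaster reasoned that the amino group pushes electron density into the alkene while the cyano group pulls it out, and that the electronic bias of the pair would therefore be muted. It reasoned that furan gives up the stabilization of its ring on the way, which should make the climb costly. The forecaster thought that the conjugation between amino group and nitrile would also be sacrificed, so the driving force should shrink. It expected a reaction energy that stays negative, since two sigma bonds would replace two pi bonds.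

Now we need a convention: energies are given in electronic energy at ωB97M-V/def2-TZVP//B3LYP-D3(BJ)/def2-SVP in the gas phase, unless something else is named, and a barrier is counted from the separated molecules. For this saddle point we write on the board a barrier of 30.3 kcal/mol in electronic energy above the separated molecules at ωB97M-V/def2-TZVP//B3LYP-D3(BJ)/def2-SVP in the gas phase. On the height of the climb, the blind forecast of 24.0 kcal/mol for the barrier in electronic energy above the separated molecules at ωB97M-V/def2-TZVP//B3LYP-D3(BJ)/def2-SVP in the gas phase came out 6.3 kcal/mol too low. Product against reactants comes out as a -3.0 kcal/mol reaction energy in electronic energy between the separate, relaxed molecules of the two sides at ωB97M-V/def2-TZVP//B3LYP-D3(BJ)/def2-SVP in the gas phase. The blind forecast of -8.0 kcal/mol for the reaction energy in electronic energy between the separate, relaxed molecules of the two sides at ωB97M-V/def2-TZVP//B3LYP-D3(BJ)/def2-SVP in the gas phase came out 5.0 kcal/mol too low.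

Next we change the kind of energy, one step at a time. With the vibrations' ground level included, going from electronic energy to electronic energy with zero-point energy at B3LYP-D3(BJ)/def2-SVP in the gas phase moves the barrier, counted from the separated molecules, by 1.0 kcal/mol, which counts as about the same. The enthalpy of activation is the difference in heat content between the saddle point and the starting molecules, thermal terms included. Here going from electronic energy to enthalpy at B3LYP-D3(BJ)/def2-SVP in the gas phase moves the barrier, counted from the separated molecules, by 0.2 kcal/mol, which counts as about the same. Then comes the free energy: going from electronic energy to free energy (harmonic, 1 atm) at B3LYP-D3(BJ)/def2-SVP in the gas phase raises the barrier, counted from the separated molecules, by 14.0 kcal/mol. Treating the low modes after Grimme, we arrive at a barrier of 44.6 kcal/mol in free energy (low modes after Grimme, 1 atm) above the separated molecules at ωB97M-V/def2-TZVP//B3LYP-D3(BJ)/def2-SVP in the gas phase. With the other standard state we get a barrier of 42.7 kcal/mol in free energy (low modes after Grimme, 1 M) above the separated molecules at ωB97M-V/def2-TZVP//B3LYP-D3(BJ)/def2-SVP in the gas phase.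

Finally we vary the level: keeping the structures of the saddle point and of the minima on both sides as B3LYP-D3(BJ)/def2-SVP gave them, the barrier in electronic energy above the separated molecules in the gas phase is 28.3 kcal/mol at B3LYP-D3(BJ)/def2-SVP, 35.8 kcal/mol at B3LYP/6-31G(d), 24.5 kcal/mol at PBE0-D3(BJ)/def2-SVP and 30.3 kcal/mol at ωB97M-V/def2-TZVP.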